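`COC(=O)[c:4]1[n:5][cH:3][cH:8][n:9][n:10]1.C1[CH:6]=[CH:2]1`

C4 carries the methyl ester group and stands between the ring nitrogens N5 and N10. C8, at the opposite reacting position of the six-membered ring, carries a hydrogen and stands between C3 and N9. N9 and N10 are bonded to each other, and C3 is bonded to N5. In the partner, C2 and C6 are the two doubly bonded carbons of the three-membered ring; each carries one hydrogen, and both are bonded to the methylene carbon of that ring. The reaction as drawn is `COC(=O)[c:4]1[n:5][cH:3][cH:8][n:9][n:10]1.C1[CH:6]=[CH:2]1>>COC(=O)[C@@:4]12[N:5]=[CH:3][C@@H:8]([N:9]=[N:10]1)[C@H:2]1C[C@@H:6]21`. As drawn, from left to right, this step is a Diels-Alder reaction of an azine with an alkene.

Two bonds form, C4-C6 and C8-C2, and they join the two partners. C6-C2 drops to a single bond, and N10-N9 rises to a double bond.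

The forecaster reasoned that the nitrogens and the ester group would leave the six-membered ring short of electrons. It reasoned that electrons should flow from the double bond of the three-membered ring into the heterocycle. The forecaster argued that relief in the three-membered ring should repay much of the cost of disrupting the six-membered ring, and that this would keep the barrier down. The forecaster reasoned that C4 would be the readiest acceptor, since it sat between two nitrogens and bore the ester group. C4-C6 was expected to change before C8-C2, with both bonds forming in one continuous stage. The forecaster concluded that a strongly favoured product should place the transition state early, with the forming bonds still long.

For the energies that come next, barriers are counted from the complex of the two partners; unless something else is named they are given in electronic energy, in the gas phase, at B3LYP-D3(BJ)/def2-SVP. For the bonds, bond orders are Wiberg bond orders in the IAO basis. The distances to follow from here lie between C4 and C6 and between C8 and C2. 26% into the stretch of the path in which the bonds change, the electronic energy at B3LYP-D3(BJ)/def2-SVP in the gas phase stands at 10.2 kcal/mol above the complex of the two partners; C4-C6 is 2.45 Å long (bond order 0.14), C8-C2 is 2.42 Å long (0.15).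

Where on the path does the transition state lie? The transition state comes at 43% of the stretch of the path in which the bonds change. As to position, the blind forecast that the transition state would be early holds: the two forming bonds have made 30% of their change in bond order at the transition state, on average: by that measure (under 40% early, over 60% late) it is early; where it lies on the way, in per cent of the stretch, is another measure.

How high is the barrier? The calculation gives a barrier in electronic energy above the complex of the two partners at ωB97M-V/def2-TZVP//B3LYP-D3(BJ)/def2-SVP in the gas phase that comes to 13.9 kcal/mol. Beside it stands a barrier in electronic energy above the complex of the two partners at B3LYP-D3(BJ)/def2-SVP in the gas phase that comes to 12.1 kcal/mol. The blind forecast of 13.0 kcal/mol for the barrier in electronic energy above the complex of the two partners at B3LYP-D3(BJ)/def2-SVP in the gas phase lies 0.9 kcal/mol over the calculated value and counts as a hit.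

Do C4-C6 and C8-C2 change together or one after the other? At the transition state, C8-C2 and C4-C6 are about equally far along. C4-C6 is half changed at 60% of the stretch of the path in which the bonds change, and C8-C2 is half changed at 55% of that stretch. On the sequence, the blind forecast that C4-C6 would change before C8-C2 along the path stays open: the calculation does not settle it. The forecast that the path would run in one stage holds: along the path the bonds change in one stage.

The next point again concerns C4-C6 and C8-C2. 97% into the stretch of the path in which the bonds change, the electronic energy at B3LYP-D3(BJ)/def2-SVP in the gas phase stands at 24.3 kcal/mol below the complex of the two partners; C4-C6 is 1.71 Å long (bond order 0.85), C8-C2 is 1.63 Å long (0.91). The point at 97% of that stretch is not the path's end: its energy stands 8.3 kcal/mol above the minimum at the product end of the path. The step has a reaction energy in electronic energy between the minima at the two ends of the path at B3LYP-D3(BJ)/def2-SVP in the gas phase that comes to -32.6 kcal/mol. With the geometries unchanged, a better level, ωB97M-V/def2-TZVP, gives this step a reaction energy of -39.5 kcal/mol.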